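The task is to follow `C=[N+]1CCC(=O)[N-]1` and `C#CCc1ccoc1` along the path to `O=C1CCN2CC=C(Cc3ccoc3)N12` and to say where the transition state lies and how the bonds change on the way. The reaction as drawn, with the reacting atoms labelled, is `O=C1CC[N+:9](=[CH2:6])[N-:1]1.c1cc(C[C:3]#[CH:5])co1>>O=C1CC[N:9]2[CH2:6][CH:5]=[C:3](Cc3ccoc3)[N:1]12`. As drawn, from left to right, this step is a 1,3-dipolar cycloaddition of an azomethine imine to an alkyne.

At the reactant end of the path the structures are those drawn on the left. The ring partner holds a five-membered ring of three carbons and two nitrogens. N9 carries the positive charge and a double bond to the methylene end C6, which bears two hydrogens. N1 carries the negative charge and is bonded to N9 and to the carbonyl carbon, and two methylene groups link that carbonyl carbon to N9. The alkyne partner has a triple bond between C5, which bears one hydrogen, and C3, which bears a methylene group linked to a furan ring.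

Two bonds form: C6-C5 joins the methylene end to the hydrogen-bearing alkyne carbon, and N1-C3 joins the negatively charged nitrogen to the substituted alkyne carbon. C6-N9 drops to a single bond. C5-C3, a triple bond on the left, stands as a double bond on the right. The product holds two fused five-membered rings that share the nitrogen-nitrogen bond, and the furan ring stays as it was. In it C6 is a methylene group between N9 and C5, C3 bears the methylene link to the furan ring, and both nitrogens are neutral as drawn.

Here the level is B3LYP-D3(BJ)/def2-SVP in the gas phase, energies are told in electronic energy and a barrier is measured from the complex of the two partners, save where something else is named. By bond order is meant the Wiberg bond order in the IAO basis.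

Where does the transition state lie? The transition state comes at 33% of the stretch of the path in which the bonds change. Take C6, C5, N1 and C3 at that place: the point at 33% of the stretch of the path in which the bonds change has an electronic energy at B3LYP-D3(BJ)/def2-SVP in the gas phase of 14.6 kcal/mol above the complex of the two partners, with 2.13 Å for C6-C5 (bond order 0.37), 2.39 Å for N1-C3 (0.22). How far have the forming bonds come at the transition state? At the transition state the two forming bonds stand, on average, at 28% of their change in bond order; under 40% counts as early and over 60% as late, so it is early; the per cent of the stretch measures something else, the place on the way.

How high is the climb from the complex? The calculation gives a barrier of 14.6 kcal/mol above the complex of the two partners, in electronic energy at B3LYP-D3(BJ)/def2-SVP in the gas phase. Beside it stands a barrier of 17.8 kcal/mol above the complex of the two partners, in electronic energy at ωB97M-V/def2-TZVP//B3LYP-D3(BJ)/def2-SVP in the gas phase.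

Do C6-C5 and N1-C3 change together or one after the other? Along the path N1-C3 lags behind C6-C5. C6-C5 reaches half of its change at 41% of the stretch of the path in which the bonds change, and N1-C3 reaches half of its change at 63% of that stretch. Along the path the bonds change in one stage.

Take C6-C5 and N1-C3 once more: the point at 74% of the stretch of the path in which the bonds change has an electronic energy at B3LYP-D3(BJ)/def2-SVP in the gas phase of 12.5 kcal/mol below the complex of the two partners, with 1.59 Å for C6-C5 (bond order 0.93), 1.92 Å for N1-C3 (0.68).

The point at 74% of that stretch is not the path's end: its energy stands 38.0 kcal/mol above the minimum at the product end of the path. The step has a -50.5 kcal/mol reaction energy between the minima at the two ends of the path, in electronic energy at B3LYP-D3(BJ)/def2-SVP in the gas phase.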